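`CN(C)C(=O)c1cc[c:6]([N:7]=[N+:1]=[N-:5])[n:3]c1`

The azide group sits on C6 of the pyridine ring of `CN(C)C(=O)c1cc[c:6]([N:7]=[N+:1]=[N-:5])[n:3]c1`, attached through N7; the chain runs on through N1 to the terminal N5. In the drawing, N1 carries the positive formal charge and N5 the negative one. Next to C6 in the same ring stands N3, the ring nitrogen, which bears no substituent and has as its other neighbour a ring carbon carrying only hydrogen. The remaining ring neighbour of C6 is also a carbon carrying only hydrogen. The one substituent besides the azide is a dimethylamide group. Its carbonyl carbon is bonded to the ring carbon next to that hydrogen-bearing neighbour of N3, and its amide nitrogen carries two methyl groups. This group stands on none of the reacting atoms, and two ring carbons separate it from C6.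

The whole change is written `CN(C)C(=O)c1cc[c:6]([N:7]=[N+:1]=[N-:5])[n:3]c1>>CN(C)C(=O)c1cc[c:6]2[n:7][n:1][n:5][n:3]2c1`. The terminal nitrogen of the azide bonds to the ring nitrogen: N3-N5 forms, a new bond that closes a ring through C6, N7 and N1. No bond breaks as drawn. C6-N7, drawn single in the azide, gains double-bond character. N1-N5, drawn double at the end of the azide chain, becomes a ring bond.

The product, `CN(C)C(=O)c1cc[c:6]2[n:7][n:1][n:5][n:3]2c1`, has two rings. A five-membered tetrazole ring of four nitrogens and one carbon is fused to a six-membered ring of five carbons and one nitrogen. The two rings share C6 and N3, and N3 is now bonded to three ring atoms. The product is drawn with no formal charges. The dimethylamide group stays on its ring carbon, in the ring that was the pyridine, and its own atoms are drawn as they were.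

This reaction's class has a card, which rests on 53 reactions of our own computing; each is, as drawn, an azide-tetrazole ring closure, and has a path that joins its two ends; all of them start from a 2-azidopyridine with a group at position 5. A barrier counts from the minimum at the reactant end of the path; all energies are electronic, at ωB97M-V/def2-TZVP//B3LYP-D3(BJ)/def2-SVP in the gas phase. From 19.9 kcal/mol to 20.5 kcal/mol run the middle eight tenths of the card's barriers; the median of all is 20.2 kcal/mol. How far such an estimate carries, the members show: left out in turn and given the median of the others, they are missed by 0.2 kcal/mol on the mean; for 100% of them the estimate lies within two kcal/mol. This reaction's own estimate, made without it, is 20.2 kcal/mol. The calculation gives a barrier of 20.3 kcal/mol. Against the card's middle eight tenths this barrier lies inside the span. At 0.1 kcal/mol too low, the estimate's miss is about as large as the card's mean error of 0.2 kcal/mol. At the saddle point, N3-N5 measures 1.97 Å to 1.98 Å in eight of ten of the card's reactions, 1.98 Å by the card's estimate and 1.98 Å in the calculation. As judged by how far its bonds have changed, the saddle point is early.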